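A: How high is the barrier for this step?

B: Start with the drawing, then we can answer that: `[CuH:1]<-1(<-[CH2:4]=[CH:3]1[C@@H]1O[C@H]1/C=C/C#CC#CC#CC)<-[C]1N(C=CN1c1c(C)cccc1C)c1c(C)cccc1C>>[Cu:1](<-[C]1N(C=CN1c1c(cccc1C)C)c1c(cccc1C)C)[CH2:4][CH2:3][C@@H]1O[C@H]1/C=C/C#CC#CC#CC`

A: What sits on the metal?

B: In the starting complex Cu1 bears a dixylyl imidazolylidene carbene. The carbene carbon lies in a five-membered ring between two nitrogens, and each nitrogen carries a benzene ring with two methyl groups. Cu1 also carries the hydrogen H1 and holds the alkene C3-C4 side-on.

A: And what does that alkene carry?

B: C4 is a terminal methylene carbon. C3 bears a three-membered ring of two carbons and one oxygen, and that ring carries an unsaturated chain with several triple bonds, ending in a methyl group.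

A: Which atoms move?

B: By the drawing, C3-H1 forms while Cu1-H1 and Cu1-C3 break. In the end structure, Cu1 is bonded to C4 and to the carbene carbon, and C3 bears the former H1.

A: Then what kind of step is this?

B: The drawing shows an insertion of an alkene into a copper-hydrogen bond that leaves copper on the end carbon.

A: Which way does the addition run?

B: The direction of addition was set by the drawing and not found by the calculation, and the direction with Cu1 on C3 is not part of this account.

A: What about the three-membered ring and the chain?

B: No other reactive group of the molecule was tested.

A: And the spin state?

B: All three points were calculated with paired spins, as a singlet.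

A: What shape does the complex take along the way?

B: The origin of the energies and structures is a neural network potential named OrbMol v2; the potential was trained to reproduce ωB97M-V/def2-TZVPD, and geometries and energies carry a correction from a small network, which learned at that level from related steps but from none that leave copper on the end carbon. Cu1-H1 is 1.57 Å at the outset and 1.63 Å at the top. Cu1-C3 is 2.01 Å at the outset and 2.02 Å at the top.

A: And the alkene and the new bond?

B: C3-C4 is 1.38 Å at the outset and 1.45 Å at the top. At the top C3-H1 reads 1.58 Å.

A: What about the shape at the finish?

B: No bond lengths are quoted for the end, as too few were checked.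

A: Now, the energies?

B: Barriers count from the first minimum, in gas-phase electronic energy. The step takes a climb of 15.0 kcal/mol to the saddle point. The barrier rests on one starting conformer. The second minimum sits 19.2 kcal/mol below the first. That leaves 34.2 kcal/mol for the reverse step.

A: Is any vibrational term included?

B: Electronic energies include no zero-point energy, while a hydrogen moves in this step.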